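`COC(=O)C[N+:8](=[CH2:7])[O-:2].CC/[CH:1]=[CH:3]/C=O>>CC[C@@H:1]1[O:2][N:8](CC(=O)OC)[CH2:7][C@H:3]1C=O`

`c1ccc([N+:8](=[CH2:7])[O-:2])cc1.CC/[CH:1]=[CH:3]/C=O>>CC[C@H:1]1[O:2][N:8](c2ccccc2)[CH2:7][C@@H:3]1C=O`

The two reactions shown share their class: either one, taken from left to right as drawn, is a 1,3-dipolar cycloaddition of a nitrone to an alkene.

The single change between the two reactions is the group on N8: a (methoxycarbonyl)methyl group in the (methoxycarbonyl)methyl member, a phenyl group in the phenyl member. The left-hand side of each reaction holds two separate molecules. One is the nitrone, in which N8 carries a formal positive charge and is double-bonded to the methylene carbon C7 and single-bonded to O2, which carries a formal negative charge. The other is an aldehyde with the double bond C3-C1; C1 bears an ethyl group and C3 bears the formyl group. The right-hand side holds one molecule, built on a five-membered ring of the atoms C1, O2, N8, C7 and C3. It has two bonds that the left-hand side lacks, C7-C3 and O2-C1. The double bonds C7-N8 and C3-C1 of the left-hand side are gone: each drops to a single bond. The formal charges on N8 and O2 are gone as well. On both sides of each reaction the changed group stands directly on N8, an atom whose bond to C7 changes. In the phenyl member a ring carbon of the group is the atom bonded to N8. In the (methoxycarbonyl)methyl member a methylene carbon is bonded to N8, and the ester group stands on that methylene carbon.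

For both members the reaction energy is taken between the separate, relaxed molecules of the two sides, right-hand side less left-hand side; the same structures, optimised at B3LYP-D3(BJ)/def2-SVP, are used for both kinds of energy, and the harmonic frequencies come from that level; two reaction energies within 1.0 kcal/mol of each other are too close to call; otherwise the more negative one is named as the lower; the reaction energies compared come from the single level B3LYP-D3(BJ)/def2-SVP, for the gas phase; in the free energies the temperature is 298.15 K and each molecule is an ideal gas at 1 atm; both reactions join two molecules into one; the entropy lost with the free motion of two molecules enters only the free energy, with a plus sign.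

The (methoxycarbonyl)methyl member has a reaction energy of -29.4 kcal/mol in electronic energy, the phenyl member one of -32.9 kcal/mol; the difference comes to 3.5 kcal/mol, and the lower value belongs to the phenyl member.

In free energy the (methoxycarbonyl)methyl member shows a reaction energy of -11.7 kcal/mol, the phenyl member one of -16.2 kcal/mol: the phenyl member is lower in reaction energy by 4.5 kcal/mol.

Subtracting the (methoxycarbonyl)methyl member's reaction energy from the phenyl member's gives the energy of a formal exchange: the phenyl member's reaction forwards, the (methoxycarbonyl)methyl member's backwards.

The step from electronic energy to free energy changes the reaction energy of the (methoxycarbonyl)methyl member by +17.7 kcal/mol and that of the phenyl member by +16.7 kcal/mol: the difference goes from -3.5 kcal/mol to -4.5 kcal/mol, a change of 1.0 kcal/mol.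

Within the class (286 counted pairs from 353 reactions), by size, reaction energies shift by 17.5 kcal/mol in the median and differences change by 0.5 kcal/mol; eight in ten differences change by no more than 1.0 kcal/mol; ranking is possible in electronic energy for 195 pairs: in free energy the ranking comes out the same in 174, opposite in none, too close to call in 21; this pair was itself counted.

Looking ahead to the next pair of this class, carry the difference in electronic energy over unchanged; eight times out of ten the difference in free energy lies within 1.0 kcal/mol of that; in 174 of the 195 ranked pairs the lower member stays the same; single reaction energies are shifted at least twice as much, 17.5 kcal/mol against 0.5 kcal/mol in the median; the 1.0 kcal/mol reflects how the differences scatter, not how accurate the harmonic treatment is.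

This pair: a change of 1.0 kcal/mol in the difference, within the 1.0 kcal/mol that covers eight pairs in ten; the phenyl member stays the lower member, in electronic energy and in free energy.

How often such an estimate holds was counted on some computed cases of the class; for further cases it may hold less often.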